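How high is the barrier of this step, and which number does that word stand for when one saddle point can be quoted in several kinds of energy?

The step is `C1C[N+:5]([O-:3])=[CH:6]C1.C[C:7](CO)=[CH2:9]>>C[C@:7]1(CO)[C@@H:6]2CCC[N:5]2[O:3][CH2:9]1`. In `C1C[N+:5]([O-:3])=[CH:6]C1` the ring nitrogen N5 bears the oxygen O3 and is double-bonded to C6, a ring carbon with one hydrogen. In `C[C:7](CO)=[CH2:9]` the alkene carbon C7 bears a methyl group and a hydroxymethyl group, while C9 is a methylene end. The step drawn here, read from left to right, is a 1,3-dipolar cycloaddition of a nitrone to an alkene. C6-C7 forms and O3-C9 forms, while C6-N5 drops to a single bond and C7-C9 drops to a single bond. The drawn product has a five-membered ring of O3, N5, C6, C7 and C9, fused to the five-membered ring of the nitrone.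

The forecaster reasoned that the alkene carried no strongly activating substituent. The forecaster judged the cyclic nitrone a rigid and fairly reactive dipole. The forecaster expected some resistance at the disubstituted carbon C7. The barrier should stand above that of a nitrone adding to a monosubstituted alkene, because a quaternary centre would form. The forecaster reasoned that two pi bonds would be traded for a carbon-carbon and a carbon-oxygen sigma bond. It reasoned that the carbon-nitrogen pi bond of the dipole was weak. The forecaster expected this exchange to release energy on balance, against some cost at the quaternary carbon.

The setting, unless another is named: electronic energy, ωB97M-V/def2-TZVP//B3LYP-D3(BJ)/def2-SVP, the gas phase, with a barrier measured from the separated molecules. Here the calculation gives a barrier of 16.3 kcal/mol above the separated molecules, in electronic energy at ωB97M-V/def2-TZVP//B3LYP-D3(BJ)/def2-SVP in the gas phase. As for that height, the blind forecast of 14.0 kcal/mol for the barrier in electronic energy above the separated molecules at ωB97M-V/def2-TZVP//B3LYP-D3(BJ)/def2-SVP in the gas phase proved 2.3 kcal/mol too low.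

The kinds of energy now come in turn. With zero-point energy counted, the saddle point stands at a barrier of 17.8 kcal/mol above the separated molecules, in electronic energy with zero-point energy at ωB97M-V/def2-TZVP//B3LYP-D3(BJ)/def2-SVP in the gas phase. Enthalpy yields a barrier of 17.2 kcal/mol above the separated molecules, in enthalpy at ωB97M-V/def2-TZVP//B3LYP-D3(BJ)/def2-SVP in the gas phase. The step to free energy brings a barrier of 30.9 kcal/mol above the separated molecules, in free energy (harmonic, 1 atm) at ωB97M-V/def2-TZVP//B3LYP-D3(BJ)/def2-SVP in the gas phase. The barrier, counted from the separated molecules, rises by 14.6 kcal/mol when free energy (harmonic, 1 atm) takes the place of electronic energy at B3LYP-D3(BJ)/def2-SVP in the gas phase. Treating the low modes after Grimme gives a barrier of 31.4 kcal/mol above the separated molecules, in free energy (low modes after Grimme, 1 atm) at ωB97M-V/def2-TZVP//B3LYP-D3(BJ)/def2-SVP in the gas phase.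

The standard state of a free energy for dissolved molecules is a fixed concentration of each species, the molar one, in place of a fixed pressure. On that standard state, the harmonic treatment stands at a barrier of 29.0 kcal/mol above the separated molecules, in free energy (harmonic, 1 M) at ωB97M-V/def2-TZVP//B3LYP-D3(BJ)/def2-SVP in the gas phase. The Grimme treatment of the low modes there reaches a barrier of 29.6 kcal/mol above the separated molecules, in free energy (low modes after Grimme, 1 M) at ωB97M-V/def2-TZVP//B3LYP-D3(BJ)/def2-SVP in the gas phase.

The path ends at a reaction energy of -21.5 kcal/mol between the minima at the two ends of the path, in electronic energy at ωB97M-V/def2-TZVP//B3LYP-D3(BJ)/def2-SVP in the gas phase. The geometry level shows a reaction energy of -13.7 kcal/mol between the minima at the two ends of the path, in electronic energy at B3LYP-D3(BJ)/def2-SVP in the gas phase. The separated species give a reaction energy of -32.8 kcal/mol between the separate, relaxed molecules of the two sides, in electronic energy at ωB97M-V/def2-TZVP//B3LYP-D3(BJ)/def2-SVP in the gas phase. The blind forecast of -30.0 kcal/mol for the reaction energy in electronic energy between the separate, relaxed molecules of the two sides at ωB97M-V/def2-TZVP//B3LYP-D3(BJ)/def2-SVP in the gas phase proved 2.8 kcal/mol too high.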